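Here is our reaction: `C/[N+:7]([CH2-:9])=[CH:2]/C#N.C[C:4]#[C:8]Br>>C[N:7]1[CH2:9][C:4](C)=[C:8](Br)[C@H:2]1C#N`. Start with what you can read off the drawing. What sits on the reacting atoms of the left-hand partner? Its backbone is three atoms long: C9, N7 and C2. C9 is a methylene end with two hydrogens and a formal negative charge. N7, in the middle, carries a formal positive charge and a methyl group, and as drawn it is double-bonded to C2. C2 holds one hydrogen and the cyano group. Now the other partner. It has a carbon-carbon triple bond, C8-C4, with a methyl group on C4 and bromine on C8. Each end of that triple bond carries one substituent, and the two substituents differ.

Which atom goes to which? Read the product. C2 joins C8, so the carbon with the cyano group ends up beside the carbon with bromine. C9 joins C4, so the methylene end ends up beside the carbon with the methyl group. Two bonds form, C2-C8 and C9-C4. What becomes of the triple bond? C8-C4 is a double bond in the product, with the methyl group and bromine still in place. And the formal charges? The product has none: N7 is a neutral nitrogen with three single bonds, to C9, to C2 and to its methyl group. The cyano group and both methyl groups stay as they are drawn.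

What ring do you get? Count the atoms as you go round: the nitrogen, the methylene carbon, the carbon with the methyl group, the carbon with bromine, the carbon with the cyano group, and back to the nitrogen. That is a ring of five atoms.

How high is the climb to get there?

Energies are electronic, at B3LYP-D3(BJ)/def2-SVP; the barrier is counted from the complex of the two partners; each number in a solvent rests on single points at the gas-phase geometries and is set against the gas phase; 0.5 kcal/mol or less counts as about the same. For this step the calculation finds a barrier of 10.5 kcal/mol in the gas phase. In acetonitrile the conductor-like model lowers the barrier by 0.5 kcal/mol and SMD lowers it by 0.6 kcal/mol: the first counts as about the same as in the gas phase. In toluene the conductor-like model lowers the barrier by 0.2 kcal/mol and SMD lowers it by 0.2 kcal/mol: both count as about the same as in the gas phase. In the conductor-like model the barrier comes out about the same in acetonitrile and in toluene: 0.3 kcal/mol apart. By charge is meant the IAO charge. The labelled atoms are C9, N7 and C2 of the three-atom backbone and C4 and C8 of the triple bond: C2-C8 and C9-C4 form at them, and C8-C4 goes from a triple bond to a double bond as drawn. Signs aside, the labelled atoms bear about as much charge at the transition state as at the reactant end of the path. In every 100 steps computed alike whose labelled atoms bear about as much charge, signs aside, at the transition state, acetonitrile in the conductor-like model lowers the barrier in 51, raises it in 16 and leaves it about the same in 33: this step belongs to the 33 with about the same barrier; in SMD acetonitrile lowers this step's barrier.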